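Good, look at the step on the board: `CO[C:9]1=[C:2](OC)[C@H:6]2CC[C@@H:4]1[C:7]2=[O:5]>>CO[C:9]1=[CH:4]CC[CH:6]=[C:2]1OC.[C-:7]#[O+:5]`. What has to be broken, and what has to be made? Two bonds break, C6-C7 and C4-C7, the two that tie C7 into the bridge between C4 and C6. And the rest? C6-C2 rises to a double bond, C9-C4 rises to a double bond, and C2-C9 drops to a single bond. C7-O5 rises to a triple bond, and C7 leaves with O5 as a molecule of its own. You can read all of that off the drawing, and you can also see the two methoxy groups staying on C9 and C2 on both sides.

The step drawn here, read from left to right, is a cheletropic loss of carbon monoxide from a cyclic ketone to a diene.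

Now, what does the drawing leave open? How high is the saddle point between these two sides? And how far does that number differ from one level of theory to the next? Keep in mind how the geometries came about. The saddle point and the minima on both sides were optimised at B3LYP-D3(BJ)/def2-SVP, and every other level you meet here is a single point on those geometries. For everything that comes, barriers are counted from the reactant at its lowest located minimum; unless something else is named they are given in electronic energy, in the gas phase, at B3LYP-D3(BJ)/def2-SVP.

Start with the basis set, keeping the functional. Going from B3LYP-D3(BJ)/def2-SVP to B3LYP-D3(BJ)/6-31G(d)//B3LYP-D3(BJ)/def2-SVP, in electronic energy in the gas phase, lowers the barrier, counted from the reactant at its lowest located minimum, by 1.7 kcal/mol. Now take another basis set with that same functional. Going from B3LYP-D3(BJ)/def2-SVP to B3LYP-D3(BJ)/def2-TZVP//B3LYP-D3(BJ)/def2-SVP, in electronic energy in the gas phase, lowers the barrier, counted from the reactant at its lowest located minimum, by 3.8 kcal/mol. Next comes a different functional, and you change the basis set with it. Going from B3LYP-D3(BJ)/def2-SVP to M06-2X/6-311+G(d,p)//B3LYP-D3(BJ)/def2-SVP, in electronic energy in the gas phase, moves the barrier, counted from the reactant at its lowest located minimum, by 0.7 kcal/mol, which counts as about the same. One level remains. Going from B3LYP-D3(BJ)/def2-SVP to ωB97M-V/def2-TZVP//B3LYP-D3(BJ)/def2-SVP, in electronic energy in the gas phase, raises the barrier, counted from the reactant at its lowest located minimum, by 3.0 kcal/mol.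

And the barriers themselves, how high are they? With the saddle point and the minima on both sides kept as optimised at B3LYP-D3(BJ)/def2-SVP, the barrier in electronic energy above the reactant at its lowest located minimum in the gas phase comes to 35.2 kcal/mol at B3LYP-D3(BJ)/def2-SVP, 33.5 kcal/mol at B3LYP-D3(BJ)/6-31G(d), 31.4 kcal/mol at B3LYP-D3(BJ)/def2-TZVP, 35.9 kcal/mol at M06-2X/6-311+G(d,p) and 38.2 kcal/mol at ωB97M-V/def2-TZVP.

What lies between the two sides of the equation, with the reactant on one and the two products on the other? The calculation arrives at a reaction energy in electronic energy between the separate, relaxed molecules of the two sides at B3LYP-D3(BJ)/def2-SVP in the gas phase that comes to 6.8 kcal/mol. Taking the levels in the same order, you read a reaction energy in electronic energy between the separate, relaxed molecules of the two sides at B3LYP-D3(BJ)/6-31G(d)//B3LYP-D3(BJ)/def2-SVP in the gas phase that comes to 7.1 kcal/mol, then a reaction energy in electronic energy between the separate, relaxed molecules of the two sides at B3LYP-D3(BJ)/def2-TZVP//B3LYP-D3(BJ)/def2-SVP in the gas phase that comes to 0.5 kcal/mol. For the remaining two levels you have a reaction energy in electronic energy between the separate, relaxed molecules of the two sides at M06-2X/6-311+G(d,p)//B3LYP-D3(BJ)/def2-SVP in the gas phase that comes to 1.6 kcal/mol, and then a reaction energy in electronic energy between the separate, relaxed molecules of the two sides at ωB97M-V/def2-TZVP//B3LYP-D3(BJ)/def2-SVP in the gas phase that comes to 2.7 kcal/mol.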